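Look first at what sits on the reacting atoms, as drawn: `FC(F)(F)/[CH:4]=[CH:3]/[CH:5]=[CH2:6].Fc1c(F)c(F)c(C[CH:7]=[O:9])c(F)c1F>>Fc1c(F)c(F)c(C[C@@H:7]2[CH2:6][CH:5]=[CH:3][C@@H:4](C(F)(F)F)[O:9]2)c(F)c1F`. You have the diene `FC(F)(F)/[CH:4]=[CH:3]/[CH:5]=[CH2:6]` and the aldehyde `Fc1c(F)c(F)c(C[CH:7]=[O:9])c(F)c1F`. Which groups stand at each end? C4 carries the trifluoromethyl group, C6 is a methylene end, and C7 is the aldehyde carbon, with O9 as its oxygen. C7 also carries a methylene, and that methylene carries the aryl ring.

Two bonds form, C6-C7 and C4-O9. C7-O9 drops to a single bond. C3-C4 drops to a single bond, C6-C5 drops to a single bond, and C5-C3 rises to a double bond. The product carries a ring of six atoms: O9, C7, C6, C5, C3 and C4.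

Now, what has been changed? The reaction above is the pentafluorophenyl member. In the 3,5-difluorophenyl member the aldehyde is `[O:9]=[CH:7]Cc1cc(F)cc(F)c1`, and the diene stays as it was. The change sits on the ring alone. The ring is bonded to neither C7 nor O9: the methylene stands between it and C7.

What should that do to the barrier? The forecaster reasoned that the ring would act by induction across the saturated methylene and that this effect would be strongly weakened. It argued that the pentafluorophenyl group should lower the filled orbital of the carbonyl a little and weaken the push of the oxygen toward C4. It expected that group to make C7 a bit more electrophilic and to help the C6-C7 bond. The forecaster concluded that these small effects would pull against each other and that the two barriers would come out about the same, with the 3,5-difluorophenyl member marginally lower.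

Before any energy, you need one convention: unless the sentence names something else, read every energy as electronic energy at ωB97M-V/def2-TZVP on geometries from B3LYP-D3(BJ)/def2-SVP in the gas phase and every barrier as measured from the separated molecules. The members are compared by their exo transition states, and the endo ones are left out. The blind forecast that the two barriers would come out about the same does not hold: the barrier in electronic energy above the separated molecules at ωB97M-V/def2-TZVP//B3LYP-D3(BJ)/def2-SVP in the gas phase for the pentafluorophenyl member, 26.7 kcal/mol, is higher than that for the 3,5-difluorophenyl member, 25.4 kcal/mol. On the size of the difference, the blind forecast of 0.5 kcal/mol for the gap between the two barriers in electronic energy above the separated molecules at ωB97M-V/def2-TZVP//B3LYP-D3(BJ)/def2-SVP in the gas phase came out 0.8 kcal/mol too small. In the calculation, the barrier in electronic energy above the separated molecules at ωB97M-V/def2-TZVP//B3LYP-D3(BJ)/def2-SVP in the gas phase of the pentafluorophenyl member lies 1.3 kcal/mol above that of the 3,5-difluorophenyl member.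

Now go to the two transition states, where you need a second convention: bond orders are Wiberg bond orders in the IAO basis, at B3LYP-D3(BJ)/def2-SVP. The methylene stands on C7, the carbon of the new bond C6-C7. Its partner is C4-O9, at the oxygen of that same carbonyl. How long are these two bonds, how far have they come, and how evenly? The two members are about the same in the C6-C7 distance, the C4-O9 distance, the mean share of their change in bond order that the two forming bonds have made and the synchronicity, all at the transition state. Where along the path does the saddle point stand? The transition state is central in both members. And where does the step end, once the ring has closed? The reaction energy in electronic energy between the separate, relaxed molecules of the two sides at ωB97M-V/def2-TZVP//B3LYP-D3(BJ)/def2-SVP in the gas phase for the 3,5-difluorophenyl member, -29.8 kcal/mol, and that for the pentafluorophenyl member, -30.1 kcal/mol, are about the same. And the method that supplied the geometries? The barrier in electronic energy above the separated molecules at B3LYP-D3(BJ)/def2-SVP in the gas phase for the 3,5-difluorophenyl member, 19.0 kcal/mol, and that for the pentafluorophenyl member, 19.6 kcal/mol, are about the same.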